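`O=C(C(F)(F)F)[C:4]#[N+:9][S-:8].[CH2:1]=[O:7]`

Which bonds have to be made between C4, O7, S8 and C1 in `O=C(C(F)(F)F)[C:4]#[N+:9][S-:8].[CH2:1]=[O:7]>>O=C(C(F)(F)F)[C:4]1=[N:9][S:8][CH2:1][O:7]1`? As drawn, from left to right, this step is a 1,3-dipolar cycloaddition of a nitrile sulfide to a carbonyl group. On the left you have two molecules. One of them, `O=C([C:4]#[N+:9][S-:8])C(F)(F)F`, is the nitrile sulfide: a chain of C4, N9 and S8, with a triple bond C4-N9, a formal plus charge on N9 and a formal minus charge on the terminal atom S8. C4 also carries a trifluoroacetyl group. The other, `[CH2:1]=[O:7]`, is formaldehyde, whose carbon C1 bears two hydrogens and a double bond to O7. And the right side? You find one molecule, `O=C([C:4]1=[N:9][S:8][CH2:1][O:7]1)C(F)(F)F`, a five-membered ring of C4, N9, S8, C1 and O7 that carries no formal charge. What is new there? C4-O7 forms, joining the nitrile carbon to the oxygen of formaldehyde, and S8-C1 forms, joining the sulfur to the carbon of formaldehyde. Which bonds are gone? None outright: C4-N9, triple on the left, stands double on the right, and O7-C1 drops to a single bond. The two levels differ in how the energy is computed, not in the structures: the geometries are those of B3LYP-D3(BJ)/def2-SVP; by reaction energy is meant the difference between the separate, relaxed molecules of the two sides; all energies are electronic energies in the gas phase. From B3LYP/def2-SVP to B3LYP-D3(BJ)/def2-SVP this step's reaction energy goes from -32.9 kcal/mol to -37.5 kcal/mol: a shift of -4.6 kcal/mol. Over 63 counted steps of this class, the median shift is -7.3 kcal/mol, with eight of ten between -9.4 kcal/mol and -5.6 kcal/mol; among those counted, this step lies over that span. As to a further step of the class, take 7.3 kcal/mol off its reaction energy at B3LYP/def2-SVP to estimate the one at B3LYP-D3(BJ)/def2-SVP, usually to within 2.1 kcal/mol, as far as that span reaches from the median; the margin tells how well the one level can stand in for the other in this class, not how accurate either is. Worked on this step, -32.9 kcal/mol less 7.3 kcal/mol makes -40.2 kcal/mol; the value computed at B3LYP-D3(BJ)/def2-SVP is -37.5 kcal/mol, a gap of 2.7 kcal/mol, outside the margin.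

How often such an estimate holds was counted on some computed cases of the class; for further cases it may hold less often.

For steps of this kind the more reliable ωB97M-V/def2-TZVP puts the reaction energy about 10 kcal/mol lower than B3LYP-D3(BJ)/def2-SVP does, which would make it about -48 kcal/mol for this step.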